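`C/[C:4](=[CH:5]/[C:8](c1ccco1)=[O:7])[O:2][CH:3]=O>>C[C:4](/[CH:5]=[C:8](/c1ccco1)[O:7][CH:3]=O)=[O:2]`

`COC(OC)[C:8](=[O:7])/[CH:5]=[C:4](/C)[O:2][CH:3]=O>>COC(OC)/[C:8]([O:7][CH:3]=O)=[CH:5]/[C:4](C)=[O:2]`

Taken from left to right as drawn, the one reaction is a 1,5-shift of an acyl group between the two oxygens of an enol ester of a 1,3-dicarbonyl compound and so is the other.

One group separates the two reactions: the 2-furyl member has a 2-furyl ring on C8, and the dimethoxymethyl member has a dimethoxymethyl group on that carbon. The 2-furyl ring has five members, one of them oxygen, and it is joined through the carbon beside that oxygen. The dimethoxymethyl group is joined through a carbon that carries two methoxy groups and one hydrogen. On the left-hand side of each reaction stands an enol ester: C8 and O7 make up a ketone, and O2 on the enol carbon C4 carries the formyl carbon C3. On the right-hand side stands the isomeric enol ester: C4 and O2 now make up the ketone, and the formyl carbon C3 sits on O7 of the enol carbon C8. The right-hand side has the new bond O7-C3, and O2-C3 is gone. C4-O2 and C8-C5 each rise to a double bond, while O7-C8 and C5-C4 each drop to a single bond. On both sides the changed group stands directly on C8, an atom whose bonds change. There it is a neighbour of O7 and C5, and O2 and C4 are further off.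

A reaction energy is, for both members, the difference between the reactant and the product, each at its lowest located minimum, left-hand side subtracted from right-hand side; at neither level is a structure relaxed again: reactants and products stand as optimised at B3LYP-D3(BJ)/def2-SVP; a difference of 1.0 kcal/mol or less is too close to call; above that, the lower reaction energy is the more negative or less positive one; the four reaction energies are electronic energies, computed for the gas phase.

At B3LYP-D3(BJ)/def2-SVP the 2-furyl member shows a reaction energy of 0.2 kcal/mol, the dimethoxymethyl member one of -1.4 kcal/mol: a difference of 1.6 kcal/mol, and the dimethoxymethyl member lies lower.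

At ωB97M-V/def2-TZVP, 0.4 kcal/mol is computed as the reaction energy of the 2-furyl member, -1.0 kcal/mol as that of the dimethoxymethyl member; the difference comes to 1.4 kcal/mol, and the lower value belongs to the dimethoxymethyl member.

The dimethoxymethyl member's reaction energy less the 2-furyl member's equals the energy of an exchange on paper, in which the dimethoxymethyl member's reaction runs forwards and the 2-furyl member's backwards.

The shifts from B3LYP-D3(BJ)/def2-SVP to ωB97M-V/def2-TZVP are +0.2 kcal/mol (the 2-furyl member) and +0.4 kcal/mol (the dimethoxymethyl member); the difference reads -1.6 kcal/mol at B3LYP-D3(BJ)/def2-SVP and -1.4 kcal/mol at ωB97M-V/def2-TZVP and so changes by 0.2 kcal/mol.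

From 234 reactions of this class 310 pairs were formed and counted: one reaction energy shifts by 0.3 kcal/mol and a pair's difference by 0.3 kcal/mol (median sizes); in eight pairs out of ten the difference changes by 0.8 kcal/mol at most; of 83 pairs with a lower member at B3LYP-D3(BJ)/def2-SVP, that member is still the lower at ωB97M-V/def2-TZVP in 56, the other one in none, and the call is too close in 27; that count includes this pair.

If a further pair from the class is to be judged, no correction is applied: the difference at B3LYP-D3(BJ)/def2-SVP is taken over at ωB97M-V/def2-TZVP, and eight times out of ten that misses by 0.8 kcal/mol or less; in 56 of the 83 ranked pairs the lower member stays the same; in this class one reaction energy alone shifts no more than a difference changes: 0.3 kcal/mol against 0.3 kcal/mol in the median; the counts compare one setting with the other and give no verdict on either level.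

Held against that rule, this pair's difference changes by 0.2 kcal/mol, within the rule's 0.8 kcal/mol; at B3LYP-D3(BJ)/def2-SVP as at ωB97M-V/def2-TZVP, the lower reaction energy belongs to the dimethoxymethyl member.

How often such an estimate holds was counted on some computed cases of the class; for further cases it may hold less often.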